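Six atoms make up the ring of the reacting atoms at the saddle point of the step `C[CH2:4][CH2:7][O:3][CH:5]=[O:1]>>C[CH:4]=[CH2:7].[O:3]=[CH:5][OH:1]`: H4, O1, C5, O3, C7 and C4, in that sequence around the ring. The left side holds one molecule, propyl formate, `CCCOC=O`, the formate ester of a straight three-carbon chain. The right side holds two molecules, propene, `C=CC`, and formic acid, `O=CO`. The step drawn here, read from left to right, is an ester pyrolysis (syn elimination of an acid from a carboxylic or carbonic ester).

In the ester, the chain runs from a methyl group through C4 to C7, and C7 is joined to O3. O3 is joined to C5, and C5 carries a double bond to O1. C5 is the formyl carbon, so its third substituent is one hydrogen atom. C4 carries the methyl group, H4 and one further hydrogen atom. C7 carries two hydrogen atoms and O3. The three carbon atoms among the reacting atoms thus bear one alkyl group between them, the methyl group on C4, and every other substituent on them is hydrogen, apart from the oxygen atoms of the ester group.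

Between the two sides, one bond forms and two break. H4-O1 is the new bond, and H4 moves from carbon to the oxygen atom that is doubly bound in the ester. H4-C4 breaks. C7-O3 breaks, and this separates the three-carbon chain from the formyl unit. Three further bonds change order. C4-C7 rises to a double bond, the double bond of propene, with the methyl group on C4 and C7 as the methylene end. O3-C5 rises to a double bond. C5-O1 drops to a single bond. The two oxygen atoms thus exchange roles: O1 enters as the carbonyl oxygen of the ester and ends as the hydroxyl oxygen of formic acid, bearing H4, whereas O3 enters as the oxygen linking the chain to C5 and ends as the carbonyl oxygen. C5 stays bonded to both oxygen atoms on both sides and keeps its hydrogen atom. C4 keeps its methyl group and its other hydrogen atom. All six bond changes belong to this one step, with the ester on one side and the two separate molecules on the other.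

Energies are electronic, at B3LYP-D3(BJ)/def2-SVP in the gas phase, counted from the minimum at the reactant end of the path; how far a bond has come means the share made of its change in Wiberg bond order between the path's two ends. The step has a barrier of 49.8 kcal/mol and a reaction energy of +12.1 kcal/mol. The saddle point in numbers: H4-O1 1.33 Å (bond order 0.35), H4-C4 1.31 Å (bond order 0.46) and C7-O3 2.02 Å (bond order 0.36). The 54 steps of its class, computed alike, have a median of 53% for how far the three forming and breaking bonds have come at the saddle point, and eight of ten lie between 50% and 55%; here it is 53% on the mean: this step lies inside that span. Cut in two at their median reaction energy, +9.6 kcal/mol, these steps part so: the less uphill half has its saddle points at a median of 52%, the other half at 54%: in this class the two halves do not part clearly; this step is of the more uphill half. Taken class by class, 87 classes computed alike: the classes' saddle points lie at a median of 27% in the third with the most downhill median reaction energies (-107.9 kcal/mol to -31.5 kcal/mol), 39% in the middle third, 51% in the third at the uphill end (-9.5 kcal/mol to +39.7 kcal/mol); this step's class, at +9.6 kcal/mol, belongs to the last third; for related steps textbooks know this direction, the more downhill the earlier the saddle point, as the Hammond postulate.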